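`C1CC12[CH:2]=[CH:5][CH:1]=[CH:4]2.COCC[CH:9]=[O:8]`

What do people mean by "the barrier" of this step, when several numbers get quoted for one and the same saddle point?

Let us begin with the ring of six reacting atoms, C2, C5, C1, C4, O8 and C9, and read them off the reaction as drawn: `C1CC12[CH:2]=[CH:5][CH:1]=[CH:4]2.COCC[CH:9]=[O:8]>>COCC[C@H:9]1[C@@H:2]2C3(CC3)[C@@H:4]([CH:1]=[CH:5]2)[O:8]1`.

As drawn, from left to right, this step is a hetero-Diels-Alder reaction of a diene with a heterodienophile.

On the left stand a five-membered carbon ring, which carries a three-membered ring at the spiro carbon between C2 and C4, and an aldehyde with a methoxyethyl chain on C9. In the product, C2-C9 and C4-O8 are new bonds. C9-O8 drops to a single bond, as do C2-C5 and C1-C4, and C5-C1 rises to a double bond. The transition state of this change is endo. How high does it stand, and how does that figure move with the kind of energy, the level of theory and the medium?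

For a first figure we need a convention. Unless the sentence names something else, read every energy as electronic energy at ωB97M-V/def2-TZVP on geometries from B3LYP-D3(BJ)/def2-SVP in the gas phase and every barrier as measured from the separated molecules. On that footing the calculation gives the step a barrier of 23.7 kcal/mol in electronic energy above the separated molecules at ωB97M-V/def2-TZVP//B3LYP-D3(BJ)/def2-SVP in the gas phase.

Now go through the kinds of energy. With zero-point energy included, the step has a barrier of 25.9 kcal/mol in electronic energy with zero-point energy above the separated molecules at ωB97M-V/def2-TZVP//B3LYP-D3(BJ)/def2-SVP in the gas phase. In enthalpy, the step has a barrier of 24.9 kcal/mol in enthalpy above the separated molecules at ωB97M-V/def2-TZVP//B3LYP-D3(BJ)/def2-SVP in the gas phase. The free energy with harmonic modes stands at a barrier of 39.1 kcal/mol in free energy (harmonic, 1 atm) above the separated molecules at ωB97M-V/def2-TZVP//B3LYP-D3(BJ)/def2-SVP in the gas phase. With the low-mode treatment, the free energy comes to a barrier of 39.7 kcal/mol in free energy (low modes after Grimme, 1 atm) above the separated molecules at ωB97M-V/def2-TZVP//B3LYP-D3(BJ)/def2-SVP in the gas phase.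

For dissolved molecules, the standard state is the reference concentration at which each free energy is counted, and it takes the place of the reference pressure used for a gas. On the molar standard state, the step shows a barrier of 37.2 kcal/mol in free energy (harmonic, 1 M) above the separated molecules at ωB97M-V/def2-TZVP//B3LYP-D3(BJ)/def2-SVP in the gas phase with harmonic modes and a barrier of 37.8 kcal/mol in free energy (low modes after Grimme, 1 M) above the separated molecules at ωB97M-V/def2-TZVP//B3LYP-D3(BJ)/def2-SVP in the gas phase with the low-mode treatment.

What about the level of theory? Keeping the structures of the saddle point and of the minima on both sides as B3LYP-D3(BJ)/def2-SVP gave them, the barrier in electronic energy above the separated molecules in the gas phase is 20.5 kcal/mol at B3LYP-D3(BJ)/def2-SVP, 28.9 kcal/mol at B3LYP/6-31G(d), 19.6 kcal/mol at B3LYP-D3(BJ)/6-31G(d), 23.8 kcal/mol at M06-2X/6-311+G(d,p) and 23.7 kcal/mol at ωB97M-V/def2-TZVP. Taken against the geometry's own level, in electronic energy in the gas phase, the change from B3LYP-D3(BJ)/def2-SVP to B3LYP/6-31G(d)//B3LYP-D3(BJ)/def2-SVP raises the barrier, counted from the separated molecules, by 8.4 kcal/mol. Next, in electronic energy in the gas phase, the change from B3LYP-D3(BJ)/def2-SVP to B3LYP-D3(BJ)/6-31G(d)//B3LYP-D3(BJ)/def2-SVP moves the barrier, counted from the separated molecules, by 0.9 kcal/mol: the two values count as about the same. Then, in electronic energy in the gas phase, the change from B3LYP-D3(BJ)/def2-SVP to M06-2X/6-311+G(d,p)//B3LYP-D3(BJ)/def2-SVP raises the barrier, counted from the separated molecules, by 3.3 kcal/mol.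

The solvent models come last. Going from the gas phase to a conductor-like polarizable continuum model of acetonitrile at B3LYP-D3(BJ)/def2-SVP, in electronic energy, moves the barrier, counted from the separated molecules, by 0.7 kcal/mol: the two values count as about the same. With the second model of that solvent, going from the gas phase to the SMD (solvation model based on density) continuum model of acetonitrile at B3LYP-D3(BJ)/def2-SVP, in electronic energy, raises the barrier, counted from the separated molecules, by 2.0 kcal/mol. For the other solvent, going from the gas phase to a conductor-like polarizable continuum model of toluene at B3LYP-D3(BJ)/def2-SVP, in electronic energy, moves the barrier, counted from the separated molecules, by 0.4 kcal/mol: the two values count as about the same. Its second model completes the set: going from the gas phase to the SMD (solvation model based on density) continuum model of toluene at B3LYP-D3(BJ)/def2-SVP, in electronic energy, raises the barrier, counted from the separated molecules, by 1.8 kcal/mol.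

Where does the step lead? The geometry's own level shows a reaction energy that comes to 1.6 kcal/mol in electronic energy between the minima at the two ends of the path at B3LYP-D3(BJ)/def2-SVP in the gas phase. The step has a reaction energy that comes to -2.2 kcal/mol in electronic energy between the minima at the two ends of the path at ωB97M-V/def2-TZVP//B3LYP-D3(BJ)/def2-SVP in the gas phase.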